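In `CCOC(=O)[C:4]#[N+:6][S-:5].CC(C)(C)[C:7]#[CH:3]>>CCOC(=O)[c:4]1[n:6][s:5][cH:3][c:7]1C(C)(C)C`, which bonds have to be made and broken among C4, N6, S5, C7 and C3?

The step drawn here, read from left to right, is a 1,3-dipolar cycloaddition of a nitrile sulfide to an alkyne.

What are the two molecules? The nitrile sulfide is a chain of three heavy atoms, C4, N6 and S5. C4 is joined to N6 by a triple bond, and N6 is joined to S5. N6 carries a formal positive charge and S5 a formal negative charge. Beyond the chain, C4 bears an ethyl ester group through its carbonyl carbon. The alkyne is a terminal one: C3 bears a hydrogen, and C7 bears a tert-butyl group.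

Which atoms become bonded? Two bonds form, and each joins an end of the chain to an end of the alkyne. C4-C7 links the ester-bearing carbon to the carbon with the tert-butyl group. S5-C3 links the sulfur to the carbon with the hydrogen.

Which bonds stay, in changed form? No bond is marked as breaking, and every atom of both molecules is found in the product. C4-N6 and C7-C3, each drawn as a triple bond in its reactant, are both bonds of the new ring.

What is new in the product? It has a five-membered ring of one sulfur, one nitrogen and three carbons, drawn aromatic and with no formal charges. The ester group, the tert-butyl group and the hydrogen stand on three neighbouring ring carbons, in that order, and the sulfur is bonded to the nitrogen.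

Barriers from the separated molecules, in electronic energy, in the gas phase, on geometries optimised at B3LYP-D3(BJ)/def2-SVP.

Between B3LYP/def2-SVP and B3LYP-D3(BJ)/def2-SVP this step's barrier moves by -9.7 kcal/mol: from 18.2 kcal/mol to 8.5 kcal/mol.

Of its class 322 steps are computed alike: for them that move has a median of -8.1 kcal/mol, and eight of ten lie between -10.0 kcal/mol and -6.3 kcal/mol: this step lies inside that span.

A next step of this class computed alike: its barrier at B3LYP/def2-SVP plus the class's median, give or take 1.9 kcal/mol, is what to expect at B3LYP-D3(BJ)/def2-SVP: it held in eight of ten or more of these steps.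

On this step itself 18.2 kcal/mol with the median added gives 10.1 kcal/mol, 1.6 kcal/mol from the 8.5 kcal/mol at B3LYP-D3(BJ)/def2-SVP: within that allowance; taken as it is, the barrier at B3LYP/def2-SVP misses that at B3LYP-D3(BJ)/def2-SVP by 9.7 kcal/mol; this step is itself among the 322 steps counted.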